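You asked where the aryl group goes in this step, `[Pd+:5]<-1<-2([c:1]3c(CCC(Nc4ccncc4)=O)c(c(O)cc3O)C(OC)=O)(<-[CH2:6]=[CH:4]2C#N)<-[P:2](C)(C)c2c(cccc2)[P:3]1(C)C>>[Pd+:5]<-12(<-[P:3](c3c(cccc3)[P:2]1(C)C)(C)C)<-[c:1]1(c(O)cc(c(c1CCC(Nc1ccncc1)=O)C(=O)OC)O)[CH2:6][C@H:4]2C#N`, and the walk starts at the pyridine ring at the far end of the drawing. The ring carbon opposite the pyridine nitrogen carries an amide nitrogen, and the amide carbonyl leads through a chain of methylene groups to a benzene ring. Go round that ring from the chain and you meet a methyl ester, a hydroxy group, a ring carbon with its hydrogen, a second hydroxy group, and then C1, the carbon that sits on Pd5 and has the chain on its other side. That brings us to the metal.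

What happens here is the shift of an aryl carbon from cationic palladium to a bound alkene.

The alkene on the metal has C6 as its methylene end and C4 as the end that carries the nitrile. At the start Pd5 holds bis(dimethylphosphino)benzene.

The structures and energies were obtained with the neural network potential OrbMol v2.

Now keep your finger on the atoms that move. In the drawing C1-C6 forms while Pd5-C6 breaks, C4-C6 drops from a double to a single bond, Pd5-C4 becomes a σ bond and Pd5-C1 loosens. In the end drawing, C6 is a methylene group between C1 and C4, and C4 is a stereocentre that carries the nitrile and sits on Pd5.

The drawing leaves some things open, and you can put them as questions. Which atoms stand opposite each other on the metal? At the start C1 stands across Pd5 from P2, at the end C4 from P3; forms with the ligands rearranged were left out. How does the alkene lie when the step begins? At the start the alkene already lies in the plane of the other ligands, and the cost of turning it from an upright form is not counted. What becomes of the aryl carbon? C1 stays on Pd5 at the end in a looser hold, drawn as an arrow. What is the charge on the whole species? The complex is a cation with one charge, computed without a counterion.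

Now follow the shape through the three points, beginning with the bond being made. C1-C6 goes from 2.61 Å through 2.06 Å at the top of the barrier to 1.53 Å. The alkene carbons come next. In the starting form C4-C6 is 1.36 Å, at the top of the barrier 1.42 Å, in the final form 1.53 Å. Then look at the carbons on the metal. In the starting form Pd5-C1 is 2.08 Å, at the top of the barrier 2.13 Å. In the starting form Pd5-C6 is 2.34 Å, at the top of the barrier 2.38 Å, in the final form 2.70 Å. At the top of the barrier Pd5-C4 is 2.15 Å, in the final form 2.07 Å. The phosphorus atoms finish the tour. At the top of the barrier Pd5-P2 is 2.29 Å; it is 2.36 Å in the starting form and 2.23 Å in the final form. In the starting form Pd5-P3 is 2.26 Å, at the top of the barrier 2.28 Å, in the final form 2.34 Å. At the top of the barrier the angle P2-Pd5-P3 comes to 84°; it is 83° in the starting form and 86° in the final form.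

OrbMol v2 aims to copy ωB97M-V/def2-TZVPD; a small network taught at this level on similar steps corrected its electronic energies.

With that in hand, we can turn to the energies.

Energies are gas-phase electronic energy, measured from the first minimum.

The path opens with a climb of 4.8 kcal/mol to the saddle point.

The path started from one initial conformer.

The step ends 18.6 kcal/mol below its start, and the profile carries an activation barrier of 23.4 kcal/mol for the way back.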